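`[NH2:9]NC(=O)[C:4]([CH2:6][C:7](=[O:1])[NH:10][c:3]1c(=[O:5])n(-c2ccccc2)n(C)[c:8]1C)=O`

C7-N10 is the bond you asked about: it joins the amide carbonyl carbon C7 to the nitrogen N10, which hangs on a ring. Here is the whole molecule.

`[NH2:9]NC(=O)[C:4]([CH2:6][C:7](=[O:1])[NH:10][c:3]1c(=[O:5])n(-c2ccccc2)n(C)[c:8]1C)=O`

What happens here is a turn about the carbon-nitrogen bond in an N-aryl amide.

Read what sits on each end of that bond. N10 carries H10 and C3, and C3 belongs to a ring with two adjacent nitrogens, one bearing a methyl group and the other a phenyl group. Beside C3 in that ring lies the carbonyl carbon with its oxygen O5, and on the other side lies C8, which bears a methyl group. C7 carries O1 and the methylene carbon C6. From C6 a chain runs to the ketone carbon C4, then to a second carbonyl, then to a hydrazide whose end nitrogen holds H9.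

OrbMol v2 (a neural network potential) provided the energies and geometries.

The drawing leaves several questions open. Which neighbour of N10 sits beside O1 at each stage? Does N10 keep its three bonds in one plane while the bond turns? Does C7-N10 stretch on the way up? How does the ring sit against N10? Does the chain on C6 stay still, and does H9 ever reach O5? What does the passage cost?

Follow the oxygen O1 to begin. The side of O1 is held by C3 at the start and by H10 at the end. The dihedral angle O1-C7-N10-H10 passes from about 170° through 57° at the saddle point to about -10°. At the start the torsion O1-C7-N10-C3 is about 5°, at the transition state -59°, at the end about -175°. At the transition state both groups on N10 lean toward O1, one on each face of the carbonyl plane.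

Now look at the bond and its nitrogen. C7-N10 goes from 1.36 Å at the start to 1.45 Å at the saddle and to 1.37 Å at the end. At the transition state the sum of the three bond angles at N10 comes to about 325°; it is 358° at the start and 359° at the end. The departure from flat about C3-N10 is about 55° at the start, about 75° at the transition state and about 75° at the end.

Then look along the chain. A turn about C7-C6 comes with the motion. The torsion N10-C7-C6-C4 is about -150° at the start, -171° in the transition state and about -95° at the end. The distance H9···O5 is 8.6 Å at the start, 7.6 Å at the saddle and 2.2 Å at the end.

OrbMol v2 mimics ωB97M-V in def2-TZVPD.

That leaves the energies, all taken on one scale.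

Numbers mean gas-phase electronic energy, counted from the starting form.

The path crosses a saddle point 17.6 kcal/mol above the start.

The barrier belongs to a single initial conformer.

The step ends 2.0 kcal/mol above its start, which leaves a return barrier of 15.6 kcal/mol.

Only one of the two ways over the top was followed.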